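The phenoxy member: `O=[C:9]([N:7]=[N+:5]=[N-:4])[CH2:1]COc1ccccc1>>[N:4]#[N:5].O=[C:9]=[N:7][CH2:1]COc1ccccc1`

The acetyl(methyl)amino member: `CC(=O)N(C)C[CH2:1][C:9](=O)[N:7]=[N+:5]=[N-:4]>>CC(=O)N(C)C[CH2:1][N:7]=[C:9]=O.[N:5]#[N:4]`

The pair shown is made of two reactions of a single class: from left to right as drawn, a Curtius rearrangement each time.

The single change between the two structures is one group: the phenoxy member carries a phenoxy group where the acetyl(methyl)amino member carries an acetyl(methyl)amino group. On the left-hand side of each reaction stands one molecule, an acyl azide: a chain of three nitrogens, N7, N5 and N4, is bonded through N7 to the carbonyl carbon C9, and C9 is bonded to the methylene carbon C1. On the right-hand side stand two molecules, an isocyanate and dinitrogen, the latter made of N4 and N5. The same bonds change in both reactions. C1-N7 is the new bond. C1-C9 breaks, and N7-N5 breaks. C9-N7, single on the left, rises to a double bond. N5-N4, double on the left, is triple on the right. The changed group stands on none of these atoms and next to none of them. It is bonded to the methylene carbon beside C1, through its oxygen in the phenoxy member and through its nitrogen in the acetyl(methyl)amino member, and that one carbon lies between the group and C1 on both sides of each reaction.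

What is compared throughout is the reaction energy at B3LYP-D3(BJ)/def2-SVP in the gas phase; for both members the reaction energy is taken between the separate, relaxed molecules of the two sides, right-hand side less left-hand side; the four numbers rest on the structures optimised at B3LYP-D3(BJ)/def2-SVP, on which the harmonic frequencies are computed at the same level; reaction energies are ranked with their signs, the more negative being the lower, and not ranked at 1.0 kcal/mol or less apart; the zero-point-corrected energy of a molecule is its electronic energy together with what its harmonic vibrations hold at absolute zero. For the reaction energy in electronic energy the calculation returns -45.3 kcal/mol for the phenoxy member and -43.6 kcal/mol for the acetyl(methyl)amino member: the phenoxy member is lower in reaction energy by 1.7 kcal/mol. The phenoxy member has a reaction energy of -47.7 kcal/mol in the zero-point-corrected energy, the acetyl(methyl)amino member one of -45.9 kcal/mol; the two differ by 1.8 kcal/mol, with the phenoxy member the lower. The difference, the acetyl(methyl)amino member's reaction energy less the phenoxy member's, is itself a reaction energy: that of a formal exchange, the acetyl(methyl)amino member's reaction run forwards and the phenoxy member's run backwards. The phenoxy member's reaction energy shifts by -2.4 kcal/mol between electronic energy and the zero-point-corrected energy; the acetyl(methyl)amino member's shifts by -2.3 kcal/mol: the difference goes from +1.7 kcal/mol to +1.8 kcal/mol, a change of 0.1 kcal/mol. The count for this class covers 297 pairs built from 203 reactions: the median shift of a reaction energy is 2.6 kcal/mol in size, the median change of a difference 0.1 kcal/mol; eight in ten differences change by 0.2 kcal/mol or less; a lower member is named in electronic energy in 148 pairs; in the zero-point-corrected energy that member stays lower in 138, gives way in none, and the call is too close in 10; this pair was itself counted. If a further pair from the class is to be judged, the difference in the zero-point-corrected energy can be put equal to the one in electronic energy, a rule that is off by 0.2 kcal/mol or less eight times out of ten; of the 148 ranked pairs the ranking survives in 138; single reaction energies are shifted at least twice as much, 2.6 kcal/mol against 0.1 kcal/mol in the median; whether the harmonic treatment is right in itself, these counts do not say. In this pair the difference changes by 0.1 kcal/mol, within the rule's 0.2 kcal/mol; and the phenoxy member keeps the lower reaction energy from electronic energy to the zero-point-corrected energy.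

How often such an estimate holds was counted on some computed cases of the class; for further cases it may hold less often.

On the same geometries the more reliable ωB97M-V/def2-TZVP gives electronic reaction energies of -54.4 kcal/mol for the phenoxy member and -52.4 kcal/mol for the acetyl(methyl)amino member.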